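`COc1cccc([C@:7]2(C(F)(F)F)[CH2:8][C:2](=O)[O:3]2)c1`

Start with C7 in the drawing. It carries a trifluoromethyl group and a benzene ring with a methoxy group, and it is also bonded to the ring oxygen O3 and the methylene carbon C8. Beside C8 stands C2, the carbonyl carbon, and C2 is bonded to O3, which closes a four-membered ring. The change as drawn is `COc1cccc([C@:7]2(C(F)(F)F)[CH2:8][C:2](=O)[O:3]2)c1>>COc1cccc([C:7](C(F)(F)F)=[CH2:8])c1.O=[C:2]=[O:3]`.

The step drawn here, read from left to right, is a loss of carbon dioxide from a beta-lactone ([2+2] cycloreversion to an alkene).

Reading across the arrow, C8-C2 breaks and C7-O3 breaks. C8-C7 rises to a double bond, and O3-C2 rises to a double bond. Carbon dioxide leaves, and the alkene keeps the trifluoromethyl group and the benzene ring on C7.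

A chemist planning around this ring has plain questions. How high is the barrier to this step? What energy separates the two sides? And how far does each answer depend on the level of theory?

The saddle point and the minima on both sides were optimised at B3LYP-D3(BJ)/def2-SVP in the gas phase, and every other level here is a single point on those geometries. What follows is electronic energy at B3LYP-D3(BJ)/def2-SVP in the gas phase wherever nothing else is named, with each barrier counted from the reactant at its lowest located minimum. For this ring, the calculation gives a 37.4 kcal/mol barrier in electronic energy above the reactant at its lowest located minimum at B3LYP-D3(BJ)/def2-SVP in the gas phase. Across the whole step it finds a -9.7 kcal/mol reaction energy in electronic energy between the separate, relaxed molecules of the two sides at B3LYP-D3(BJ)/def2-SVP in the gas phase.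

The first single point keeps the basis set and uses B3LYP/def2-SVP. The ring now faces a 38.4 kcal/mol barrier in electronic energy above the reactant at its lowest located minimum at B3LYP/def2-SVP//B3LYP-D3(BJ)/def2-SVP in the gas phase. The two sides are separated by a -13.9 kcal/mol reaction energy in electronic energy between the separate, relaxed molecules of the two sides at B3LYP/def2-SVP//B3LYP-D3(BJ)/def2-SVP in the gas phase. Set against B3LYP-D3(BJ)/def2-SVP, B3LYP/def2-SVP//B3LYP-D3(BJ)/def2-SVP moves the barrier, counted from the reactant at its lowest located minimum, by 1.0 kcal/mol, which counts as about the same, both in electronic energy in the gas phase.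

The next level changes the basis set alone: B3LYP-D3(BJ)/def2-TZVP. Here the step shows a 34.2 kcal/mol barrier in electronic energy above the reactant at its lowest located minimum at B3LYP-D3(BJ)/def2-TZVP//B3LYP-D3(BJ)/def2-SVP in the gas phase. Its two sides stand apart by a -16.1 kcal/mol reaction energy in electronic energy between the separate, relaxed molecules of the two sides at B3LYP-D3(BJ)/def2-TZVP//B3LYP-D3(BJ)/def2-SVP in the gas phase. Set against B3LYP-D3(BJ)/def2-SVP, B3LYP-D3(BJ)/def2-TZVP//B3LYP-D3(BJ)/def2-SVP lowers the barrier, counted from the reactant at its lowest located minimum, by 3.2 kcal/mol, both in electronic energy in the gas phase.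

Now a different functional on the original basis set: ωB97X-D/def2-SVP. The calculation returns a 47.5 kcal/mol barrier in electronic energy above the reactant at its lowest located minimum at ωB97X-D/def2-SVP//B3LYP-D3(BJ)/def2-SVP in the gas phase. For the loss of carbon dioxide overall, there is a -5.3 kcal/mol reaction energy in electronic energy between the separate, relaxed molecules of the two sides at ωB97X-D/def2-SVP//B3LYP-D3(BJ)/def2-SVP in the gas phase. Set against B3LYP-D3(BJ)/def2-SVP, ωB97X-D/def2-SVP//B3LYP-D3(BJ)/def2-SVP raises the barrier, counted from the reactant at its lowest located minimum, by 10.0 kcal/mol, both in electronic energy in the gas phase.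

The same functional with another basis set makes ωB97X-D/6-311+G(d,p). This single point yields a 44.0 kcal/mol barrier in electronic energy above the reactant at its lowest located minimum at ωB97X-D/6-311+G(d,p)//B3LYP-D3(BJ)/def2-SVP in the gas phase. The alkene and carbon dioxide, set against the ring, come to a -10.2 kcal/mol reaction energy in electronic energy between the separate, relaxed molecules of the two sides at ωB97X-D/6-311+G(d,p)//B3LYP-D3(BJ)/def2-SVP in the gas phase. Set against B3LYP-D3(BJ)/def2-SVP, ωB97X-D/6-311+G(d,p)//B3LYP-D3(BJ)/def2-SVP raises the barrier, counted from the reactant at its lowest located minimum, by 6.6 kcal/mol, both in electronic energy in the gas phase.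

Last comes a change of both functional and basis set. The ring here meets a 47.8 kcal/mol barrier in electronic energy above the reactant at its lowest located minimum at M06-2X/6-31G(d)//B3LYP-D3(BJ)/def2-SVP in the gas phase. Between the two sides stands a -4.3 kcal/mol reaction energy in electronic energy between the separate, relaxed molecules of the two sides at M06-2X/6-31G(d)//B3LYP-D3(BJ)/def2-SVP in the gas phase. Set against B3LYP-D3(BJ)/def2-SVP, M06-2X/6-31G(d)//B3LYP-D3(BJ)/def2-SVP raises the barrier, counted from the reactant at its lowest located minimum, by 10.4 kcal/mol, both in electronic energy in the gas phase.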